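`C/[N+:1]([CH2-:9])=[CH:5]/[C:3](C)=O.C[CH:8]=[CH2:2]`

Two new bonds have to be made, C5-C8 and C9-C2, in this step: `C/[N+:1]([CH2-:9])=[CH:5]/[C:3](C)=O.C[CH:8]=[CH2:2]>>C[N:1]1[CH2:9][CH2:2][C@H:8](C)[C@H:5]1[C:3](C)=O`. Nothing is drawn as breaking outright. C8-C2 and N1-C5 each drop to a single bond. The step drawn here, read from left to right, is a 1,3-dipolar cycloaddition of an azomethine ylide to an alkene.

I read the left side atom by atom. N1 carries a methyl group, the methylene end C9 and C5. C5 carries the acetyl group through C3. On the alkene, C8 bears the methyl group and C2 is the terminal carbon. So C5 joins C8, C9 joins C2, and N1, C9, C2, C8 and C5 close a five-membered ring in the product.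

I fix the shape of the saddle point: endo, with the acetyl carbonyl group s-cis to the reacting N1-C5 double bond. That saddle point and the minima on both sides were optimised at B3LYP-D3(BJ)/def2-SVP. Every other level here is a single point on those structures. Three questions are open. How high is the barrier at the level of the optimisation? What does each other level give for this saddle point? How far does each value lie from that first one?

The level is B3LYP-D3(BJ)/def2-SVP in the gas phase, the energies are given in electronic energy and a barrier is counted from the separated molecules, unless something else is named. The level of the optimisation yields a barrier that comes to 2.7 kcal/mol in electronic energy above the separated molecules at B3LYP-D3(BJ)/def2-SVP in the gas phase.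

I keep the basis set for two more levels. The first single point yields a barrier that comes to 11.9 kcal/mol in electronic energy above the separated molecules at B3LYP/def2-SVP//B3LYP-D3(BJ)/def2-SVP in the gas phase. The next one yields a barrier that comes to 4.7 kcal/mol in electronic energy above the separated molecules at ωB97X-D/def2-SVP//B3LYP-D3(BJ)/def2-SVP in the gas phase.

Now I change the basis set and take two further levels. One of them yields a barrier that comes to 3.0 kcal/mol in electronic energy above the separated molecules at M06-2X/6-31G(d)//B3LYP-D3(BJ)/def2-SVP in the gas phase. The other yields a barrier that comes to 1.8 kcal/mol in electronic energy above the separated molecules at B3LYP-D3(BJ)/6-31G(d)//B3LYP-D3(BJ)/def2-SVP in the gas phase. The same saddle point also carries a barrier that comes to 7.6 kcal/mol in electronic energy above the complex of the two partners at B3LYP-D3(BJ)/6-31G(d)//B3LYP-D3(BJ)/def2-SVP in the gas phase. One caution: in a basis of this size each partner borrows the other's basis functions once the two are close, which lowers the complex and the transition state by a few kcal/mol against the separated molecules (basis-set superposition).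

Now the reaction energies, starting again from the level of the optimisation. I begin with a reaction energy that comes to -51.2 kcal/mol in electronic energy between the separate, relaxed molecules of the two sides at B3LYP-D3(BJ)/def2-SVP in the gas phase. Next in line stand a reaction energy that comes to -43.3 kcal/mol in electronic energy between the separate, relaxed molecules of the two sides at B3LYP/def2-SVP//B3LYP-D3(BJ)/def2-SVP in the gas phase and a reaction energy that comes to -61.5 kcal/mol in electronic energy between the separate, relaxed molecules of the two sides at ωB97X-D/def2-SVP//B3LYP-D3(BJ)/def2-SVP in the gas phase. The last two are a reaction energy that comes to -61.6 kcal/mol in electronic energy between the separate, relaxed molecules of the two sides at M06-2X/6-31G(d)//B3LYP-D3(BJ)/def2-SVP in the gas phase and a reaction energy that comes to -53.6 kcal/mol in electronic energy between the separate, relaxed molecules of the two sides at B3LYP-D3(BJ)/6-31G(d)//B3LYP-D3(BJ)/def2-SVP in the gas phase.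

That leaves the third question, and I keep the order of the levels. At B3LYP-D3(BJ)/def2-SVP, in electronic energy, the D3(BJ) dispersion term lowers the barrier, counted from the separated molecules, by 9.2 kcal/mol. Going from B3LYP-D3(BJ)/def2-SVP to ωB97X-D/def2-SVP//B3LYP-D3(BJ)/def2-SVP, in electronic energy in the gas phase, raises the barrier, counted from the separated molecules, by 2.0 kcal/mol. Going from B3LYP-D3(BJ)/def2-SVP to M06-2X/6-31G(d)//B3LYP-D3(BJ)/def2-SVP, in electronic energy in the gas phase, moves the barrier, counted from the separated molecules, by 0.3 kcal/mol: the two values count as about the same. Going from B3LYP-D3(BJ)/def2-SVP to B3LYP-D3(BJ)/6-31G(d)//B3LYP-D3(BJ)/def2-SVP, in electronic energy in the gas phase, moves the barrier, counted from the separated molecules, by 0.9 kcal/mol: the two values count as about the same. Outside that comparison, ωB97M-V/def2-TZVP, which benchmarks usually find more accurate, gives this step a barrier of 6.7 kcal/mol above the separated molecules and a reaction energy of -57.3 kcal/mol on the same geometries.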